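`C1CC1[N+:6](=[CH2:5])[O-:4].FC(F)(F)OC[C:2]#[CH:8]`

How high is the barrier when one nitrone adds to each of four substituted terminal alkynes, and which other quantity changes from member to member along with that barrier?

The nitrone `C1CC1[N+:6](=[CH2:5])[O-:4]` is common to all members. Its carbon C5 is an unsubstituted methylene end, its nitrogen N6 carries the cyclopropyl group and a formal positive charge, and its oxygen O4 carries a formal negative charge. The cyclopropyl group thus sits next to both C5 and O4, and nothing varies on this partner. The alkyne is terminal: C8 bears a hydrogen, and C2 bears a methylene group that in turn bears the group that varies. In the trifluoromethoxy member the alkyne is `FC(F)(F)OC[C:2]#[CH:8]`, and the whole reaction is drawn as `C1CC1[N+:6](=[CH2:5])[O-:4].FC(F)(F)OC[C:2]#[CH:8]>>FC(F)(F)OC[C:2]1=[CH:8][O:4][N:6](C2CC2)[CH2:5]1`. The same holds in the other three members; only the group on the methylene changes.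

Two bonds form in this step, C5-C2 and O4-C8, and the product holds a five-membered ring of O4, N6, C5, C2 and C8. As drawn, C5-N6 drops to a single bond, and C2-C8 goes from a triple to a double bond. At the transition state the reacting atoms form a ring of five atoms in every member.

The four alkynes are `[CH:8]#[C:2]COC(F)(F)F` with the trifluoromethoxy group, `[CH:8]#[C:2]CC(F)F` with the difluoromethyl group, `[CH:8]#[C:2]Cc1ncco1` with the oxazol-2-yl group and `[CH:8]#[C:2]CC(F)(F)F` with the trifluoromethyl group. The varied group is bonded to no reacting atom: in each alkyne one methylene stands between it and C2, and C8 lies beyond C2. Three of the groups carry fluorine and one does not. In the difluoromethyl and trifluoromethyl groups the atom bonded to the methylene is a carbon bearing fluorine, with two fluorines and a hydrogen in the one and three fluorines in the other. In the trifluoromethoxy group that atom is oxygen, and the three fluorines sit on a carbon beyond it. In the oxazol-2-yl group it is a carbon of a five-membered ring, lying between the ring oxygen and the ring nitrogen.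

From the structures alone, the barriers would be expected to depend on how hard each group pulls on the alkyne. The forecaster reasoned that the methylene would insulate the group from the triple bond, with inductive withdrawal as its main effect. It mistook C5 for the nucleophilic end of the dipole, which in a nitrone is the oxygen. It reasoned that a stronger pull through the methylene would make C2 poorer in electrons and lower the acceptor orbital of the alkyne, so that the barrier should fall. The forecaster assumed that the demand of the groups at that position would be nearly the same across the set. The forecaster expected that the barriers would follow withdrawing strength. The trifluoromethoxy group was thought to pull hardest and should give the lowest barrier. The trifluoromethyl group should come next, almost as strong. The difluoromethyl group should come third with one fluorine fewer. The forecaster thought that the oxazol-2-yl group would pull the least through a saturated carbon and should show the highest barrier.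

Now the calculation. Energies are given in electronic energy at ωB97M-V/def2-TZVP//B3LYP-D3(BJ)/def2-SVP in the gas phase and a barrier is counted from the separated molecules, unless something else is named. On the barriers themselves, the blind forecast that the barriers would rise in the order the trifluoromethoxy member, the trifluoromethyl member, the difluoromethyl member and the oxazol-2-yl member does not hold: in rising order of the barrier in electronic energy above the separated molecules at ωB97M-V/def2-TZVP//B3LYP-D3(BJ)/def2-SVP in the gas phase: the trifluoromethoxy member, 12.3 kcal/mol, and the oxazol-2-yl member, 12.6 kcal/mol, about the same; the trifluoromethyl member, 13.7 kcal/mol, and the difluoromethyl member, 13.8 kcal/mol, about the same. The four values lie within a range of 1.5 kcal/mol between the lowest and the highest value of the barrier in electronic energy above the separated molecules at ωB97M-V/def2-TZVP//B3LYP-D3(BJ)/def2-SVP in the gas phase in the series.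

Does the reaction energy change from member to member along with the barrier? In rising order of the reaction energy in electronic energy between the separate, relaxed molecules of the two sides at ωB97M-V/def2-TZVP//B3LYP-D3(BJ)/def2-SVP in the gas phase: the trifluoromethoxy member, -53.9 kcal/mol; the trifluoromethyl member, -51.9 kcal/mol, and the oxazol-2-yl member, -51.5 kcal/mol, and the difluoromethyl member, -51.2 kcal/mol, about the same.

The geometry of the saddle point comes next, starting with the new carbon-carbon bond. The optimised structures have C5-C2 measuring 2.22 Å at the transition state of the trifluoromethoxy member and C5-C2 measuring 2.17 Å at the transition state of the trifluoromethyl member. The remaining two have C5-C2 measuring 2.14 Å at the transition state of the difluoromethyl member and C5-C2 measuring 2.13 Å at the transition state of the oxazol-2-yl member. Does this distance go along with the barrier?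

Among the four members, in two of the three pairs that differ in both, the lower barrier in electronic energy above the separated molecules at ωB97M-V/def2-TZVP//B3LYP-D3(BJ)/def2-SVP in the gas phase goes with the longer C5-C2 distance at the transition state, in the other one with the shorter: the two do not go one way together; in one further pair the barrier differs though that distance does not.

The other new bond is O4-C8. In rising order of the length of O4-C8 at the transition state: the trifluoromethoxy member, 2.06 Å; the trifluoromethyl member, 2.10 Å, and the difluoromethyl member, 2.11 Å, and the oxazol-2-yl member, 2.12 Å, about the same.

How far have the two new bonds come? Bond orders are Wiberg bond orders in the IAO basis, at B3LYP-D3(BJ)/def2-SVP. The transition state is early in all four members. Member by member, C5-C2 has made 36% of its change in bond order at the transition state of the trifluoromethyl member, and O4-C8 has made 30% of its change in bond order. Likewise, C5-C2 has made 37% of its change in bond order at the transition state of the difluoromethyl member, and O4-C8 has made 30% of its change in bond order. For the same two bonds, C5-C2 has made 37% of its change in bond order at the transition state of the oxazol-2-yl member, and O4-C8 has made 30% of its change in bond order. In the remaining case, C5-C2 has made 33% of its change in bond order at the transition state of the trifluoromethoxy member, and O4-C8 has made 31% of its change in bond order. At the transition state of the trifluoromethoxy member, C5-C2 and O4-C8 are about equally far along.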